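`[H]/N=[CH:3]/[N:6](C)/[CH:1]=[CH:9]\O`

The bonds of this step change in a ring of four atoms at the saddle point, C3, N6, C1 and C9, and the reaction as drawn carries those labels: `[H]/N=[CH:3]/[N:6](C)/[CH:1]=[CH:9]\O>>[H]/N=[CH:3]/[CH:9](O)/[CH:1]=[N:6]/C`. A carbon-carbon bond forms, a carbon-nitrogen bond breaks, a carbon-nitrogen single bond becomes a double bond and a carbon-carbon double bond becomes a single bond: this pattern the step shares with the other members of its class, steps that start from one molecule, all from two public data sets, all recomputed at one level. For the class it counts which bonds change and which of them share an atom, nothing else in the molecule; no member has more than 10 non-hydrogen atoms.

What is the starting molecule? It is a neutral open chain of seven non-hydrogen atoms, with no formal charge on any atom. N6 stands at its centre and carries three carbons: a methyl group, C3 and C1. C3 bears one hydrogen and a double bond to an unlabelled nitrogen, which bears one hydrogen of its own. C1 bears one hydrogen and a double bond to C9. C9 bears one hydrogen and a hydroxyl group.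

Which bonds change between these labelled atoms? N6-C3 breaks and C3-C9 forms, a swap of partner at C3 from nitrogen to carbon. N6-C1 rises to a double bond, and C1-C9 drops to a single bond.

What is new in the product? It is again one open chain, now with C9 at its centre. C9 bears C3, C1, the hydroxyl group and one hydrogen, and its new neighbour C3 has lost N6. N6 now has only two carbon neighbours, the methyl group and C1, the latter through a double bond.

Measured from the minimum at the reactant end of the path, the two barriers share one level, B3LYP-D3(BJ)/def2-SVP, which also gave geometries and harmonic frequencies; the gas counts as ideal, 1 atm, 298.15 K; in this class one molecule passes through the saddle point. Three terms lead from the electronic barrier to the free energy of activation: zero-point energy, thermal enthalpy, and minus the temperature times the entropy, each as a change. This step's barrier is 58.6 kcal/mol in electronic energy and 58.2 kcal/mol in free energy: a correction of -0.4 kcal/mol. -1.7 kcal/mol is the median correction over 194 of the class's steps, and -3.4 kcal/mol to -0.6 kcal/mol holds four in five of them; the step told here lies over that range. To estimate a further step of this class, take 1.7 kcal/mol off its electronic barrier and expect to be within 1.7 kcal/mol, as for at least four in five counted steps. Here: 56.9 kcal/mol with the median correction, 58.2 kcal/mol by the calculation: 1.3 kcal/mol apart, inside the margin; the margin is the longer of that range's two sides from the median, so a step beyond the end nearer the median can still lie inside it.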